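Exam question: describe, bond by bond, how the reaction `C[C:7](C)=[O+:8][O-:4].COC(=O)C(C)(C)[SH:1]>>COC(=O)C(C)(C)[S:1][C:7](C)(C)[O:8][OH:4]` runs along its path.

At the reactant end of the path stand `C[C:7](C)=[O+:8][O-:4]` and `COC(=O)C(C)(C)[SH:1]`, each with its bonds as drawn. The step drawn here, read from left to right, is an addition of the S-H bond of a single thiol molecule across a carbonyl oxide, computed in the gas phase.

Start with the carbonyl oxide. C7 carries two methyl groups and a double bond to O8, so it has three neighbours. O8 bears a formal positive charge and is bonded to O4, which bears a formal negative charge. In the thiol, S1 carries H1 and is bonded to a carbon that also holds two methyl groups and the methyl ester group.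

Now compare the two sides of the drawing. Two bonds form and one breaks: C7-S1 forms, O4-H1 forms, and S1-H1 breaks. C7-O8 drops to a single bond. H1 thus moves from S1 to O4, and C7 gains S1 as its fourth neighbour. In the drawn product `COC(=O)C(C)(C)[S:1][C:7](C)(C)[O:8][OH:4]`, no atom bears a formal charge, and the oxygen chain on C7 ends in O4 with the former H1 on it.

Two conventions apply to the numbers that come next. The setting, unless another is named: electronic energy, B3LYP-D3(BJ)/def2-SVP, the gas phase, with a barrier measured from the complex of the two partners. In addition, charges are IAO charges and bond orders are Wiberg bond orders in the IAO basis.

Where does the transition state lie? The transition state is reached at 19% of the stretch of the path in which the bonds change. Look at C7, S1, H1 and O4 there: once 19% of the stretch of the path in which the bonds change lies behind, the electronic energy at B3LYP-D3(BJ)/def2-SVP in the gas phase has come to 6.9 kcal/mol above the complex of the two partners; C7-S1 measures 2.98 Å (bond order 0.16), O4-H1 measures 1.30 Å (0.37), S1-H1 measures 1.58 Å (0.58).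

How high is this saddle point? The calculation gives a barrier of 6.9 kcal/mol in electronic energy above the complex of the two partners at B3LYP-D3(BJ)/def2-SVP in the gas phase. Beside it stands a barrier of 8.9 kcal/mol in electronic energy above the complex of the two partners at ωB97M-V/def2-TZVP//B3LYP-D3(BJ)/def2-SVP in the gas phase.

How far have the bonds come at the transition state? Judged by how far the bond changes have come at the transition state, 30% on average (under 40% early, over 60% late), the transition state is early; the per cent of the stretch says where it lies on the way, which is another measure.

H1 is the atom shared by O4-H1 and S1-H1, so these two bonds are the next pair to examine. Which of them has come further at the transition state? At the transition state, O4-H1 and S1-H1 are about equally far along. Do O4-H1 and S1-H1 change together or one after the other? Along the path O4-H1 and S1-H1 change together. At what point on the stretch does each of them reach the middle of its change? O4-H1 reaches half of its change at 21% of the stretch of the path in which the bonds change, and S1-H1 reaches half of its change at 21% of that stretch.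

C7-S1 is the other new bond. Where does C7-S1 reach the middle of its change? C7-S1 reaches half of its change at 46% of that stretch. Along the path the bonds change in one stage.

Now look again at C7, S1, H1 and O4: once 99% of the stretch of the path in which the bonds change lies behind, the electronic energy at B3LYP-D3(BJ)/def2-SVP in the gas phase has come to 15.2 kcal/mol below the complex of the two partners; C7-S1 measures 2.03 Å (bond order 0.85), O4-H1 measures 0.99 Å (0.79), S1-H1 measures 2.26 Å (0.09).

The path goes on beyond the point at 99% of that stretch: the energy there is still 8.0 kcal/mol above the minimum at the product end of the path. The whole step has a -23.2 kcal/mol reaction energy in electronic energy between the minima at the two ends of the path at B3LYP-D3(BJ)/def2-SVP in the gas phase.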